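`COC(=O)[N:1]=[N+:4]=[N-:5].O=[N+]([O-])[CH:7]=[CH2:8]`

Two bonds have to be made, N1-C8 and N5-C7, and no bond is drawn as broken: `COC(=O)[N:1]=[N+:4]=[N-:5].O=[N+]([O-])[CH:7]=[CH2:8]>>COC(=O)[N:1]1[N:4]=[N:5][C@H:7]([N+](=O)[O-])[CH2:8]1`.

The step drawn here, read from left to right, is a 1,3-dipolar cycloaddition of an azide to an alkene.

This discussion concerns that single step, between one azide and one alkene. The azide `COC(=O)[N:1]=[N+:4]=[N-:5]` offers a chain of three nitrogen atoms, N1, N4 and N5. N1 bears the ester group, N4 carries the formal positive charge and N5 carries the formal negative charge. The alkene `[CH2:8]=[CH:7][N+](=O)[O-]` offers two carbon atoms, C7 and C8. C7 bears the nitro group and one hydrogen, and C8 is the methylene end. C8-C7 drops to a single bond, and so does N1-N4. In the drawn product `COC(=O)[N:1]1[CH2:8][C@@H:7]([N+](=O)[O-])[N:5]=[N:4]1` the two ends of the nitrogen chain are tied to the two alkene carbons: the ester-bearing N1 is joined to the methylene carbon C8, and N5 is joined to the nitro-bearing carbon C7, which is drawn as a stereocentre. The product as drawn contains a five-membered ring of three nitrogen atoms and two carbon atoms, with the ester group on one nitrogen and the nitro group on one carbon.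

The structures leave three matters open: the separation of the reacting atoms along the path, the place of the transition state, and the height of the barrier. Two conventions apply to the numbers that answer them. Unless something else is named, an energy here is an electronic energy at B3LYP-D3(BJ)/def2-SVP in the gas phase and a barrier is counted from the complex of the two partners. Bond orders are Wiberg bond orders in the IAO basis.

How far apart stand N1 and C8, and N5 and C7, on the climb? In the calculation, the point at 2% of the stretch of the path in which the bonds change has an electronic energy at B3LYP-D3(BJ)/def2-SVP in the gas phase of 9.1 kcal/mol above the complex of the two partners, with 2.46 Å for N1-C8 (bond order 0.07), 2.80 Å for N5-C7 (0.04).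

Where does the transition state lie on this path? 47% of the stretch of the path in which the bonds change lies before the transition state. The path has a single stage.

How high does the path reach? The calculation assigns the step a barrier of 18.4 kcal/mol in electronic energy above the complex of the two partners at B3LYP-D3(BJ)/def2-SVP in the gas phase. Beside it stands a barrier of 22.7 kcal/mol in electronic energy above the complex of the two partners at ωB97M-V/def2-TZVP//B3LYP-D3(BJ)/def2-SVP in the gas phase.

How far have the forming bonds come at the transition state? At the transition state the two forming bonds stand, on average, at 35% of their change in bond order; under 40% counts as early and over 60% as late, so it is early; the per cent of the stretch measures something else, the place on the way.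

Look again at N1 and C8 and at N5 and C7: the point at 51% of the stretch of the path in which the bonds change has an electronic energy at B3LYP-D3(BJ)/def2-SVP in the gas phase of 18.3 kcal/mol above the complex of the two partners, with 2.00 Å for N1-C8 (bond order 0.43), 2.21 Å for N5-C7 (0.35).

The path goes on beyond the point at 51% of that stretch: the energy there is still 37.2 kcal/mol above the minimum at the product end of the path. For the step as drawn, the calculation has a reaction energy of -18.9 kcal/mol in electronic energy between the minima at the two ends of the path at B3LYP-D3(BJ)/def2-SVP in the gas phase.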